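`[CuH:1]<-1(<-[P](C)(C)C)(<-[CH2:3]=[CH:4]1Cn1/c(=N/N=C/C=C/c2cccs2)scc1-c1ccccc1)<-[P](C)(C)C`

On both sides of the step, the five-membered ring holding nitrogen and sulfur keeps its phenyl group and its side chain, which ends in a five-membered sulfur ring. The methylene link from the nitrogen of that ring to C4 also stays in place. The step reads `[CuH:1]<-1(<-[P](C)(C)C)(<-[CH2:3]=[CH:4]1Cn1/c(=N/N=C/C=C/c2cccs2)scc1-c1ccccc1)<-[P](C)(C)C>>[Cu:1](<-[P](C)(C)C)([CH2:3][CH2:4]Cn1c(-c2ccccc2)cs\c1=N/N=C/C=C/c1cccs1)<-[P](C)(C)C`. Arrows in the drawing mark ligand atoms that lend electrons to the metal, and neighbouring carbons with arrows are held side-on as one unit. The ligands on Cu1 at the start include two trimethylphosphine ligands, and alongside them Cu1 carries the hydride H1 and the alkene C3-C4 through both of its carbons. As drawn, the step is an insertion of an alkene into a copper-hydrogen bond that leaves copper on the end carbon. As drawn, C4-H1 forms, and Cu1-H1 and Cu1-C4 break, while Cu1-C3 stays on both sides. At the end, Cu1 holds C3 as an alkyl group, and C4 carries the former H1 as a new hydrogen. Two matters remain open in the drawing. Which alkene carbon ends up on copper, and did the calculation decide that? The drawing fixed the direction of addition, the calculation did not choose it, and the direction with Cu1 on C4 is not told here. Does the hydride go first to another unsaturated group, such as the carbon-nitrogen or carbon-carbon double bonds of the side chain? Whether the hydride would take another group of the molecule first was not examined. The coordinates and energies rest on a neural network potential named OrbMol v2; the potential was trained to reproduce ωB97M-V/def2-TZVPD, and geometries and energies carry a correction from a small network, which learned at that level from related steps but from none that leave copper on the end carbon. All three points were computed as singlets. The shape follows from the bonds around the moving hydrogen. At the start Cu1-H1 is 1.59 Å, at the saddle point 1.62 Å, and at the start Cu1-C4 is 2.17 Å, at the saddle point 2.11 Å. C4-H1 is 1.66 Å at the saddle, and at the start C4-C3 is 1.36 Å, at the transition state 1.41 Å. No bond lengths are quoted for the end, as too few were checked. The scale is gas-phase electronic energy, from the starting form. The step requires a climb of 8.6 kcal/mol to the saddle point. The barrier belongs to a single initial conformer. The end lies 19.1 kcal/mol below the start, which leaves a return barrier of 27.7 kcal/mol. Electronic energies hold no zero-point energy, and a hydrogen moves in this step.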